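Notes for later, on two rival paths of one rearrangement. Both paths start from the same molecule, `C[C:5](=[CH2:4])[O:9][CH2:8]/[CH:1]=[CH:7]/c1ccccn1`, and both change the same bonds. Reading along the chain: C4 is the methylene end of the double bond C4-C5, C5 also carries the methyl group and is tied to O9, O9 is tied to C8, C8 to C1, and C1 is double-bonded to C7, which holds the pyridine ring at the ring carbon next to the nitrogen.

The whole change, with labels, is `C[C:5](=[CH2:4])[O:9][CH2:8]/[CH:1]=[CH:7]/c1ccccn1>>C[C:5]([CH2:4][C@@H:7](c1ccccn1)[CH:1]=[CH2:8])=[O:9]`. One new bond forms, C4-C7, and one bond breaks, O9-C8. C5-O9 rises to a double bond and C8-C1 rises to a double bond, while C4-C5 drops to a single bond and C1-C7 drops to a single bond. No bond of the pyridine ring or the methyl group changes. The reacting atoms C4, C5, O9, C8, C1 and C7 form a ring of six atoms at the transition state.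

The fork lies in the shape of that ring: one path goes through a chair transition state, the other through a boat transition state. The chair path ends in `[CH2:8]=[CH:1][C@@H:7]([CH2:4][C:5](C)=[O:9])c1ccccn1`, the boat path in `[CH2:8]=[CH:1][C@H:7]([CH2:4][C:5](C)=[O:9])c1ccccn1`; the two drawn products are mirror images, but the configuration drawn at C7, the new stereocentre, is arbitrary, as each path gives both enantiomers equally.

One convention for everything on bond progress below: by bond order is meant the Wiberg bond order in the IAO basis, at B3LYP-D3(BJ)/def2-SVP. What is open? How far has each of the two bonds come at each transition state? Where along its path does each transition state stand? How high is each barrier, and how wide is the gap between them? How evenly do the bond changes run in each shape?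

Take the chair path. Which has moved further at the saddle point, the bond that forms or the bond that breaks? In the calculation, at the chair transition state, C4-C7 is less advanced than O9-C8. Now the boat path, with the same question. Here at the boat transition state, C4-C7 is less advanced than O9-C8. And where do the two saddle points sit along their paths? As computed, the transition state is central in both paths.

Now the energies. The level is ωB97M-V/def2-TZVP//B3LYP-D3(BJ)/def2-SVP in the gas phase and the energies are given in electronic energy, unless something else is named; a barrier is counted from the reactant at its lowest located minimum. Setting the two shapes side by side, from the chair path to the boat path the barrier in electronic energy above the reactant at its lowest located minimum at ωB97M-V/def2-TZVP//B3LYP-D3(BJ)/def2-SVP in the gas phase goes up by 2.9 kcal/mol, from 33.4 kcal/mol to 36.3 kcal/mol. For the verdict, the chair path is favoured over the boat path, of the paths computed.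

What sets the two transition states apart? One measure to look at is how evenly the bond changes run, the synchronicity. Here the synchronicity at the boat transition state, 0.62, is smaller than that at the chair transition state, 0.69. And the progress of the bonds themselves? The two paths are about the same in the mean share of their change in bond order that the two forming and breaking bonds have made, the share of its change in bond order that C4-C7 has made and the share of its change in bond order that O9-C8 has made, all at the transition state.

Next, the energy between the two sides of the reaction, for each shape. The reaction energy in electronic energy between the separate, relaxed molecules of the two sides at ωB97M-V/def2-TZVP//B3LYP-D3(BJ)/def2-SVP in the gas phase on the chair path, -17.7 kcal/mol, and that on the boat path, -17.7 kcal/mol, are about the same.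

One last look at the two barriers, with the energies taken at the level of the geometries: the barrier in electronic energy above the reactant at its lowest located minimum at B3LYP-D3(BJ)/def2-SVP in the gas phase on the chair path, 28.0 kcal/mol, is lower than that on the boat path, 29.7 kcal/mol.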